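`Br[C:7]([CH:2]=[CH2:1])=[CH2:5].O=C1OC[CH:3]=[CH:6]1`

Six carbon atoms, C1, C2, C7, C5, C6 and C3, make up the ring of reacting atoms at the saddle point of this cycloaddition, and the arrangement is exo. The diene `Br[C:7]([CH:2]=[CH2:1])=[CH2:5]` carries its bromine on C7, an inner carbon, with the methylene ends C1 and C5 on either side. The partner `O=C1OC[CH:3]=[CH:6]1` is a five-membered unsaturated lactone in which C6 is bonded to the carbonyl carbon and C3 to the ring methylene next to oxygen. Two bonds form: C1-C3 is a new bond and C5-C6 is a new bond. Within the diene, C1-C2 drops to a single bond, C7-C5 drops to a single bond, and C2-C7 rises to a double bond; in the lactone, C3-C6 drops to a single bond. The product `O=C1OC[C@H:3]2[CH2:1][CH:2]=[C:7](Br)[CH2:5][C@@H:6]12` is a bicycle in which a bromocyclohexene shares the C3-C6 edge with the lactone.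

The saddle point and the minima on both sides were optimised once; every further level enters as a single point on those structures. How high is the barrier, and how does the number depend on the level named with it? What does the dispersion term contribute? For all that follows, the level is B3LYP-D3(BJ)/def2-SVP in the gas phase and the energies are given in electronic energy, unless something else is named; a barrier is counted from the separated molecules.

The shifts are taken before the barriers themselves. With the dispersion correction considered by itself, at B3LYP-D3(BJ)/def2-SVP, in electronic energy, the D3(BJ) dispersion term lowers the barrier, counted from the separated molecules, by 9.3 kcal/mol. For the second change of level, in electronic energy in the gas phase, the change from B3LYP-D3(BJ)/def2-SVP to ωB97X-D/def2-TZVP//B3LYP-D3(BJ)/def2-SVP raises the barrier, counted from the separated molecules, by 7.2 kcal/mol.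

These statements concern three levels and one saddle point only. In the calculation, the barrier in electronic energy above the separated molecules in the gas phase, always with the saddle point and the minima on both sides as optimised at B3LYP-D3(BJ)/def2-SVP, comes to 14.1 kcal/mol at B3LYP-D3(BJ)/def2-SVP, 23.5 kcal/mol at B3LYP/def2-SVP and 21.3 kcal/mol at ωB97X-D/def2-TZVP.

What of the energy of the reaction as a whole? The geometry's own level yields a reaction energy of -45.2 kcal/mol in electronic energy between the separate, relaxed molecules of the two sides at B3LYP-D3(BJ)/def2-SVP in the gas phase. With the dispersion term left out, the single points give a reaction energy of -37.3 kcal/mol in electronic energy between the separate, relaxed molecules of the two sides at B3LYP/def2-SVP//B3LYP-D3(BJ)/def2-SVP in the gas phase. The remaining level returns a reaction energy of -44.6 kcal/mol in electronic energy between the separate, relaxed molecules of the two sides at ωB97X-D/def2-TZVP//B3LYP-D3(BJ)/def2-SVP in the gas phase.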